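Which bonds have to be made and broken? Read them off the drawn reaction: `O1CCc2c(C1=O)cccc2[CH:7]=[O:9].CC1=C(C)S[C:1]N1C.CO>>C1(=O)OCCc2c(cccc21)[C@@H:7]([O-:9])[c:1]1sc(C)c(C)[n+]1C.CO`. C7-C1 forms, and it joins the aldehyde carbon C7 of the substrate to the carbene carbon C1 of the trimethylthiazolylidene. O9-C7 turns into a single bond, and in the product O9 bears a negative charge. No bond breaks as drawn. The drawing shows an addition of an N-heterocyclic carbene to an aldehyde, with methanol beside the oxygen.

What sits on the reacting atoms? C7 bears one hydrogen and is joined to a benzene ring. The benzene ring is fused to a six-membered ring that holds an ester group. C1 stands between the sulfur and a nitrogen that bears a methyl group. In the product that nitrogen carries a positive charge, and C7 bears four different groups. The methanol stands on both sides of the arrow, unchanged as drawn.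

So you have two questions about the transition state. How far apart are C7 and C1 there? And how far has O9-C7 changed? Take the distance. The calculation finds C7-C1 of length 2.12 Å at the transition state, beside C7-C1 of length 1.54 Å at the end of the path. For the bonding, note that bond orders are Wiberg's, from GFN2-xTB. The optimised structure shows C7-C1 with a bond order of 0.34 at the saddle point and O9-C7 with a bond order of 1.58.

Now the energy: what is the barrier? Both energies and geometries were computed with OrbMol v2, a neural network potential. The potential stands in for ωB97M-V/def2-TZVPD. A small network taught on similar steps at the potential's target DFT level corrected each electronic energy. Energies are gas-phase free energy (298 K, 1 atm, Grimme's treatment of low modes), counted from the minimum on the reactant side; in that minimum the molecules form one complex. The step carries an activation barrier of 6.9 kcal/mol. And what separates the two sides? You get a reaction energy that comes to -2.4 kcal/mol between the minima at either end, where the products stay together as one complex. The start is one located arrangement of the partners, in one conformer, which need not be the lowest. Not drawn is a hydrogen bond at all three points, from a hydroxyl hydrogen of the methanol to O9. The thermal terms come from the uncorrected potential.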